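How high is the barrier for this step? The answer begins with the drawing. `CCCCc1n[c:4]([Br:1])c(/C=C/C(=O)c2cccs2)n1C.[Cu:3]<-1([N:2]2CCCC2=O)<-[n]2ccc(C(C)(C)C)cc2-c2cc(C(C)(C)C)cc[n]12>>[Cu:3]<-1(<-[n]2ccc(cc2-c2cc(cc[n]12)C(C)(C)C)C(C)(C)C)([N:2]1C(=O)CCC1)([Br:1])[c:4]1c(/C=C/C(=O)c2cccs2)n(c(n1)CCCC)C`. The drawing shows an oxidative addition of an aryl halide to a neutral copper complex. At the start Cu3 carries di-tert-butylbipyridine and a deprotonated pyrrolidinone. N2 is the ring nitrogen of that pyrrolidinone, bonded to its carbonyl carbon, and each pyridine ring of the bipyridine carries a tert-butyl group. By the drawing, Cu3-C4 and Cu3-Br1 form while C4-Br1 breaks. C4 is a carbon of an imidazole ring and is bonded to one ring nitrogen, to Br1 and to the neighbouring ring carbon. That neighbouring carbon carries an enone chain ending in a thienyl ring, while the ring also bears a butyl group on the carbon between its nitrogens and a methyl group on the nitrogen beside the enone-bearing carbon. The enone stays on the imidazole across the step, and the pyrrolidinone and the bipyridine stay on Cu3. The source of both energies and geometries is OrbMol v2 (a neural network potential). At the start the two molecules lie together as a single complex. The aryl halide is not yet bound to Cu3 at the start, and its approach is part of the climb.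

The forecaster had the drawing, the kind of step, the method and a note on the starting form, and no number. The forecaster read the metal as an electron-rich centre, with the anionic amide nitrogen N2 pushing up the filled orbitals and making Cu3 a better nucleophile than a cationic analogue. It judged that the tert-butyl groups added slight donation but lay too remote to matter at the reaction site. It reasoned that the electron-rich imidazole resisted attack at C4, while the adjacent ring nitrogen and the enone on the neighbouring carbon made that carbon more electrophilic and helped carry charge. It also expected the enone to add some crowding beside C4 and perhaps to offer the metal a weak contact through its alkene. It judged the step costly all the same, with copper reluctant to give up its filled shell and the barrier counted from a starting minimum stabilised by dispersion contact between the partners. It reasoned that the new bonds to Cu3 in the crowded product only partly repaid the broken C4-Br1 bond and the lost electronic stability, which left the step uphill with a late saddle point. It expected Cu3-C4 to be nearly formed there and C4-Br1 to be stretched well beyond its normal length.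

The calculation now gives the answer. OrbMol v2 aims to copy ωB97M-V/def2-TZVPD; a small network trained at this level on similar steps corrected the electronic energies. The complex was taken as a singlet throughout. The zero is the starting form, in gas-phase electronic energy, unless said otherwise. The climb comes to a 24.3 kcal/mol barrier in electronic energy. Only one starting conformer and arrangement of the partners was followed. For the barrier in electronic energy the guess came to 26.0 kcal/mol, 1.7 kcal/mol too high. The step ends 17.3 kcal/mol above its start in electronic energy. On the end minus the start in electronic energy the forecaster said 11.0 kcal/mol, which is 6.3 kcal/mol too low. The final form has an activation barrier of 7.0 kcal/mol in electronic energy for the way back. The electronic energies hold no zero-point energy. The free energy profile gives 21.9 kcal/mol as the free energy of activation at 298 K and one atmosphere (low modes treated after Grimme). Thermal terms come from the potential without the correction. The free energy of the step at 298 K comes to 14.0 kcal/mol.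

The geometry comes next, starting with the breaking bond. C4-Br1 goes from 1.87 Å through 2.22 Å at the top of the barrier to 2.90 Å. On C4-Br1 in the transition state the forecaster offered 2.24 Å, which is 0.02 Å too long. At the top of the barrier Cu3-C4 is 1.99 Å, in the final form 1.87 Å. On Cu3-C4 in the transition structure the forecaster gave 1.98 Å, which is 0.01 Å too short. Cu3-Br1 is 2.34 Å at the top of the barrier and 2.30 Å in the final form. Cu3-N2 passes from 1.97 Å at the top of the barrier to 1.90 Å in the final form. The angles at the metal complete the account. At the top of the barrier the angle C4-Cu3-Br1 is 61°, in the final form 88°. The angle N2-Cu3-C4 goes from 95° at the top of the barrier to 85° in the final form. Just this one step of the cycle was computed. One nitrogen of the chelating ligand is held only loosely by copper once this step has ended.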